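`C1CC1[C:9]#[N+:4][O-:3].c1coc([CH:1]=[S:8])n1`

Look at one position today: the group on C1. Four groups are tried there, oxazol-2-yl, methoxymethyl, ethyl and hydrogen, and in each member C1 is the carbon of a carbon-sulfur double bond. Here is the oxazol-2-yl member as drawn: `C1CC1[C:9]#[N+:4][O-:3].c1coc([CH:1]=[S:8])n1>>c1coc([C@@H:1]2[O:3][N:4]=[C:9](C3CC3)[S:8]2)n1`. The other three partners for `[O-][N+]#CC1CC1` are `COCC=S`, `CCC=S` and `C=S`.

What happens to the atoms? Every member joins up the same way. Two bonds form, C9-S8 and O3-C1, and S8-C1 drops to a single bond. C9-N4 is drawn as a triple bond in the reactant and as a double bond in the product. The reacting atoms form a ring of five atoms at the transition state: C1, S8, C9, N4 and O3. The three-membered carbon ring on C9 stays the same throughout.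

What differs, then? Only the group on C1, bonded directly to a reacting atom. You can sort the members by what joins that group to C1. In the ethyl and methoxymethyl members it is a methylene carbon; beyond it stands a methyl group in the ethyl member and an ether oxygen with its methyl group in the methoxymethyl member. In the oxazol-2-yl member it is a carbon of a ring of five atoms, flanked by the ring oxygen and the ring nitrogen. In the hydrogen member, C1 carries two hydrogens and no carbon group at all.

How high is the climb to the transition state, and does the group on C1 shift it? Terms first: unless something else is named, an energy here is an electronic energy at ωB97M-V/def2-TZVP on geometries from B3LYP-D3(BJ)/def2-SVP in the gas phase and a barrier is counted from the separated molecules. In rising order of the barrier in electronic energy above the separated molecules at ωB97M-V/def2-TZVP//B3LYP-D3(BJ)/def2-SVP in the gas phase: the hydrogen member, -0.3 kcal/mol; the methoxymethyl member, 0.8 kcal/mol, and the ethyl member, 1.1 kcal/mol, and the oxazol-2-yl member, 1.2 kcal/mol, about the same. The series covers a range of 1.5 kcal/mol between the lowest and the highest value of the barrier in electronic energy above the separated molecules at ωB97M-V/def2-TZVP//B3LYP-D3(BJ)/def2-SVP in the gas phase in the series.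

Which other quantity changes from member to member? Take the reaction energy. In rising order of the reaction energy in electronic energy between the separate, relaxed molecules of the two sides at ωB97M-V/def2-TZVP//B3LYP-D3(BJ)/def2-SVP in the gas phase: the hydrogen member, -51.2 kcal/mol, and the methoxymethyl member, -51.0 kcal/mol, and the ethyl member, -50.5 kcal/mol, about the same; the oxazol-2-yl member, -44.5 kcal/mol.

Now the lengths at the transition state. How long is C9-S8 in each member? In rising order of the length of C9-S8 at the transition state: the oxazol-2-yl member, 2.36 Å; the methoxymethyl member, 2.49 Å, and the ethyl member, 2.50 Å, and the hydrogen member, 2.51 Å, about the same. And O3-C1, the other new bond? In rising order of the length of O3-C1 at the transition state: the hydrogen member, 2.21 Å; the ethyl member, 2.25 Å, and the methoxymethyl member, 2.25 Å, about the same; the oxazol-2-yl member, 2.37 Å.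

Before you ask how far the bonds have come, fix the terms again: by bond order is meant the Wiberg bond order in the IAO basis, by charge the IAO charge, at B3LYP-D3(BJ)/def2-SVP. Where on the path does the transition state stand? The transition state is early in all four members. Do the two new bonds keep pace with each other? At the transition state of the hydrogen member, O3-C1 and C9-S8 are about equally far along. O3-C1 and C9-S8 are about equally far along at the transition state of the ethyl member, and at the transition state of the methoxymethyl member, O3-C1 and C9-S8 are about equally far along.

One quantity remains: the charge on C1, the atom that carries the group. The calculation finds a charge of -0.23 e on C1 at the transition state of the oxazol-2-yl member and a charge of -0.17 e on C1 at the transition state of the methoxymethyl member. For the remaining two it has a charge of -0.15 e on C1 at the transition state of the ethyl member and a charge of -0.31 e on C1 at the transition state of the hydrogen member.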